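In `COc1cccc(C(=O)N(C[CH:3]=[CH2:4])c2c(F)cc(Oc3ccc(O)cc3)c[c:2]2)c1>>COc1cccc(C(=O)N2C[CH:3][CH2:4][c:2]3cc(Oc4ccc(O)cc4)cc(F)c32)c1`, the bond to be made is C4-C2, and no bond is drawn as breaking. C4-C3 drops to a single bond. The drawing shows a six-membered ring closure by an aryl radical on an allyl group.

What sits on the reacting atoms? C2 is the ring carbon that carries the unpaired electron in the reactant. Its neighbour on the ring bears the amide nitrogen, and a methylene group links that nitrogen to C3. C4 is the terminal methylene carbon of the alkene. On the same ring, fluorine stands on the other carbon ortho to the nitrogen, and the aryloxy group stands meta to C2. In the product, the unpaired electron is on C3.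

How close are C4 and C2 in the transition structure? The calculation returns a C4-C2 length of 2.35 Å at the transition state.

And what has become of the alkene bond in that structure? The saddle point has C4-C3 at 1.34 Å in the transition structure, set beside C4-C3 at 1.32 Å at the path's reactant end.

What do the same two atom pairs show in the product? The computed structure has a C4-C2 separation of 1.51 Å in the path's last minimum and a C4-C3 distance of 1.49 Å at the path's product end.

How high is the barrier? For the energies, the measure is gas-phase free energy (1 atm, 298 K, low modes after Grimme), from the minimum at the start of the path. The neural network potential OrbMol v2 yielded both geometries and energies. In the calculation, the reactant faces a barrier of 4.5 kcal/mol. The barrier belongs to one initial conformer.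

Where does the step finish? The computed step closes with a reaction energy that comes to -38.4 kcal/mol from start to end of the path. The potential was fitted to ωB97M-V in def2-TZVPD.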